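Look at what sits around the reacting atoms in `CO[C:7](C)=[C:3]=O.COCC[CH:8]=[O:1]>>COCC[C@H:8]1[C@@:7](C)(OC)[C:3](=O)[O:1]1`. C7 carries a methyl group and a methoxy group, and a double bond joins it to C3. C3 has a second double bond on its other side, to its own oxygen. The first molecule is a ketene, with two different groups on its end carbon. The partner is an aldehyde. Its carbonyl carbon, C8, carries one hydrogen and a two-carbon chain that ends in a methoxy group, and O1 is its carbonyl oxygen. Two bonds form when the molecules meet: C7-C8 joins the end carbon of the ketene to the aldehyde carbon, and C3-O1 joins the middle carbon of the ketene to the aldehyde oxygen. In the same step, C7-C3 drops to a single bond and C8-O1 drops to a single bond. The product holds a new four-membered ring, a cyclic ester. In that ring C3 is a carbonyl carbon bound to O1, and C7 and C8 are now stereocentres, each drawn with a defined configuration.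

We have computed 43 reactions of this reaction's class ourselves and counted them into a card (the numbers of one class's reactions, counted together); as drawn, each of them is a [2+2] cycloaddition of a ketene with a carbonyl compound to a beta-lactone; they all pair dichloroketene, or a ketene with a methyl group and a further group on its end carbon, with an aliphatic aldehyde. A barrier counts from the separated molecules; all energies are electronic, at ωB97M-V/def2-TZVP//B3LYP-D3(BJ)/def2-SVP in the gas phase. The barriers on the card centre on a median of 20.5 kcal/mol and, for eight of ten, stay between 14.8 kcal/mol and 26.1 kcal/mol. The card's test on itself: each member is left out in turn and given the median of the others; the mean absolute error is 3.4 kcal/mol, and 37% of the estimates lie within two kcal/mol. Without this reaction in the count the card's median, its estimate, is 20.3 kcal/mol. The barrier that the calculation finds for this reaction is 21.0 kcal/mol. Held against the range that eight in ten of the card's barriers fill, this barrier lies inside it. The estimate is 0.7 kcal/mol too low; this miss is smaller than the card's mean error, 3.4 kcal/mol. At the saddle point, C7-C8: between 2.11 Å and 2.60 Å in eight of ten of the card's reactions, 2.39 Å by the card's estimate, 2.54 Å in the calculation; C3-O1: between 1.58 Å and 2.08 Å in eight of ten of the card's reactions, 1.86 Å by the card's estimate, 1.55 Å in the calculation.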